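The cyclopropyl member: `CC[C@@:3]1(C2CC2)[CH2:7][C:2](=O)[O:9]1>>CC[C:3](C1CC1)=[CH2:7].O=[C:2]=[O:9]`. The 4-pyridyl member: `CC[C@@:3]1(c2ccncc2)[CH2:7][C:2](=O)[O:9]1>>CC[C:3](c1ccncc1)=[CH2:7].O=[C:2]=[O:9]`. The two reactions drawn here belong to one class: read from left to right, each is a loss of carbon dioxide from a beta-lactone ([2+2] cycloreversion to an alkene).

The reacting core is the same in the cyclopropyl member and the 4-pyridyl member. Each reactant contains a four-membered lactone ring with one ring oxygen. Around this ring, C3 is bonded to C7, C7 to C2, C2 to O9, and O9 back to C3. C2 is the carbonyl carbon and carries an oxygen outside the ring, C7 is a methylene carbon, and C3 is a quaternary stereocentre bearing an ethyl group. In both reactions C7-C2 breaks and C3-O9 breaks, and no bond forms between atoms that were previously unconnected. The two ring bonds that survive change in the drawing: C7-C3 rises to a double bond, and O9-C2 rises to a double bond. The one changed group is the other substituent on C3, a cyclopropyl group in the cyclopropyl member and a 4-pyridyl group in the 4-pyridyl member. This group sits directly on an atom that loses a bond to oxygen and gains a double bond to carbon. One product is an alkene with a terminal methylene at C7 and with the ethyl group and the changed group on C3. The other product, the same in both reactions, is carbon dioxide, made up of C2, O9 and the former carbonyl oxygen.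

The barriers are given in electronic energy, all of them at B3LYP-D3(BJ)/def2-SVP; each structure is the one optimised in the gas phase, with the solvent model added by a single-point calculation; a gap is called only where it is larger than 1.0 kcal/mol; the two barriers have the same kind of zero: the reactant at its lowest located minimum. In the gas phase, the cyclopropyl member has a barrier of 31.4 kcal/mol and the 4-pyridyl member one of 34.5 kcal/mol: the cyclopropyl member has the lower barrier, by 3.1 kcal/mol. In a conductor-like polarizable continuum model of toluene one finds a barrier of 27.4 kcal/mol for the cyclopropyl member and of 32.4 kcal/mol for the 4-pyridyl member: the cyclopropyl member has the lower barrier, by 5.0 kcal/mol. Going from the gas phase to the conductor-like model of toluene, the barrier of the cyclopropyl member moves by -4.0 kcal/mol, that of the 4-pyridyl member by -2.1 kcal/mol; taken as the 4-pyridyl member's barrier less the cyclopropyl member's, the gap is +3.1 kcal/mol in the gas phase and +5.0 kcal/mol in the conductor-like model of toluene, a move of 1.9 kcal/mol. Across 196 counted pairs of 106 reactions in this class, the median size of a barrier's move is 2.2 kcal/mol, that of a gap's move 0.8 kcal/mol; 1.6 kcal/mol or less is the move of eight gaps in ten; among the 151 pairs with a called gap in the gas phase the order is the same in the conductor-like model of toluene for 145, the other way round for none and too close to call for 6; this pair is among those counted. As for a further pair of this class, the gap in the gas phase stands for the gap in the conductor-like model of toluene, give or take 1.6 kcal/mol in eight cases of ten; the barriers themselves move at least twice as far: 2.2 kcal/mol in the median against 0.8 kcal/mol; what is counted is what the change of medium does to a pair's gap, not the error of the continuum model. With 1.9 kcal/mol, the move of this pair's gap lies beyond the allowance of 1.6 kcal/mol; and the order stands: the lower barrier is the cyclopropyl member's in the gas phase and in the conductor-like model of toluene.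

How often such an estimate holds was counted on some computed cases of the class; for further cases it may hold less often.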